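I start from the drawings. The methyl member is `C/[C:2]([C:3](N)=[O:8])=[C:4](/C)N`. The hydrogen member is `C/[C:2]([C:3](N)=[O:8])=[CH:4]\N`. Both carry an amide carbonyl, C3 and O8, joined through C2 to an alkene carbon C4. C2 bears a methyl group in both. C4 bears an amino group in both. The one change sits on C4 itself: a methyl group in one member, a hydrogen in the other. C4 is the atom that receives oxygen. The C4-O8 bond forms, and a ring of four atoms closes: C2, C3, O8, C4. The full change for the methyl member is `C/[C:2]([C:3](N)=[O:8])=[C:4](/C)N>>C[C:2]1=[C:3](N)[O:8][C:4]1(C)N`. In the drawings C2-C4 drops to a single bond. C3-C2 rises to a double bond. C3-O8 drops to a single bond.

What would one expect before any number? The forecaster weighed two sides. It reasoned that a methyl group on C4 would make the new ring carbon harder to build at the transition state. It also reasoned that the same methyl group would disturb the flat starting structure and would pre-twist the amide toward closure. The forecaster thought that C4 would take on some positive character as O8 approaches, and that an alkyl group there would steady it. It held that two substituents on one carbon should ease closure of a small ring. The forecaster concluded that the helping effects should outweigh the cost.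

Now I need energies, and I fix the convention: what follows is electronic energy at ωB97M-V/def2-TZVP on geometries from B3LYP-D3(BJ)/def2-SVP in the gas phase wherever nothing else is named, with each barrier counted from the minimum at the reactant end of the path. For the effect of the change, the calculation gives that the barrier in electronic energy above the minimum at the reactant end of the path at ωB97M-V/def2-TZVP//B3LYP-D3(BJ)/def2-SVP in the gas phase of the methyl member lies 3.3 kcal/mol below that of the hydrogen member. On the direction: the blind forecast that the methyl member would have the lower barrier holds: the barrier in electronic energy above the minimum at the reactant end of the path at ωB97M-V/def2-TZVP//B3LYP-D3(BJ)/def2-SVP in the gas phase for the methyl member, 39.0 kcal/mol, is lower than that for the hydrogen member, 42.3 kcal/mol. On the size: the blind forecast of 2.0 kcal/mol for the gap by which the methyl member would lie below the other, both barriers taken in electronic energy above the minimum at the reactant end of the path at ωB97M-V/def2-TZVP//B3LYP-D3(BJ)/def2-SVP in the gas phase, came out 1.3 kcal/mol too small, which counts as a hit.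

Next I ask where each step ends. According to the calculation, the reaction energy in electronic energy between the minima at the two ends of the path at ωB97M-V/def2-TZVP//B3LYP-D3(BJ)/def2-SVP in the gas phase for the hydrogen member, 36.1 kcal/mol, is higher than that for the methyl member, 32.3 kcal/mol.

Then I turn to the place of the saddle point on the path, where the calculation finds that the transition state is central in both members.

The group stands on C4. The new bond is the one I ask about. By the calculation, C4-O8 at the transition state of the hydrogen member, 1.90 Å, is shorter than that bond at the transition state of the methyl member, 1.97 Å.

How does the C4-O8 distance at the transition state go with the barrier in this pair?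

In this pair the lower barrier in electronic energy above the minimum at the reactant end of the path at ωB97M-V/def2-TZVP//B3LYP-D3(BJ)/def2-SVP in the gas phase goes with the longer C4-O8 distance at the transition state.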